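`Clc1ccc([C:2]([CH:7]=[C:10]=[O:1])=[O:9])cc1.C1C[C:8](=[O:6])C1`

What happens to the barrier when the 4-chlorophenyl group on C2 is replaced by a pentafluorophenyl group, and do the two transition states tell us anything about the bonds as that barrier is crossed?

Let us put the reaction on the board: `Clc1ccc([C:2]([CH:7]=[C:10]=[O:1])=[O:9])cc1.C1C[C:8](=[O:6])C1>>Clc1ccc([C:2]2=[CH:7][C:10](=[O:1])[O:6][C:8]3(CCC3)[O:9]2)cc1`. The second member has the same cyclobutanone partner and carries the other group, in `[O:1]=[C:10]=[CH:7][C:2](=[O:9])c1c(F)c(F)c(F)c(F)c1F`. Two new bonds form, O9-C8 and C10-O6, and a new ring closes through C2, C7, C10, O6, C8 and O9. Along the way C2-C7 rises to a double bond, O9-C2 drops to a single bond, C7-C10 drops to a single bond and C8-O6 drops to a single bond.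

Now look at where the change sits. The aryl group is bonded to C2, which forms no new bond of its own. C2 does have two bonds that change order, and it stands directly next to O9, an atom that gains a new bond. The other new bond, at C10, lies further off. That leaves us with some open questions. Does the barrier move at all? How far has each new bond come in each member? How evenly do they change, and where does the step end?

We begin with the energies, and one convention comes before them: the level is ωB97M-V/def2-TZVP//B3LYP-D3(BJ)/def2-SVP in the gas phase and the energies are given in electronic energy, unless something else is named; a barrier is counted from the separated molecules. In the calculation, going from the 4-chlorophenyl member to the pentafluorophenyl member lowers the barrier in electronic energy above the separated molecules at ωB97M-V/def2-TZVP//B3LYP-D3(BJ)/def2-SVP in the gas phase by 1.2 kcal/mol, from 2.5 kcal/mol to 1.3 kcal/mol.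

Next we go to the two transition states, with one more convention: bond orders are Wiberg bond orders in the IAO basis, at B3LYP-D3(BJ)/def2-SVP. We start with O9-C8, the new bond at the oxygen attached to C2, then take C10-O6, the new bond at the ketene carbon. How far has each one come? The calculation finds that the two members are about the same in the mean share of their change in bond order that the two forming bonds have made, the share of its change in bond order that O9-C8 has made and the share of its change in bond order that C10-O6 has made, all at the transition state. As for the position along the path, the transition state is early in both members.

Within the fluorinated member we can set the two new bonds against each other: at the transition state of the pentafluorophenyl member, O9-C8 is less advanced than C10-O6. And how evenly do the bonds change in the two members? Here the synchronicity at the transition state of the 4-chlorophenyl member, 0.62, is larger than that at the transition state of the pentafluorophenyl member, 0.56.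

Where does the step end? For the two products, the computed result is that the reaction energy in electronic energy between the separate, relaxed molecules of the two sides at ωB97M-V/def2-TZVP//B3LYP-D3(BJ)/def2-SVP in the gas phase for the 4-chlorophenyl member, -29.3 kcal/mol, and that for the pentafluorophenyl member, -29.8 kcal/mol, are about the same.

We return to the barriers once more, and here the calculation has it that the barrier in electronic energy above the separated molecules at B3LYP-D3(BJ)/def2-SVP in the gas phase for the 4-chlorophenyl member, -2.9 kcal/mol, and that for the pentafluorophenyl member, -3.6 kcal/mol, are about the same.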